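`C[C:3](=O)[O:8]/[CH:5]=[C:6](/C(=O)C(F)(F)F)[C:1](C)=[O:4]>>C[C:3](=O)[O:4]/[C:1](C)=[C:6](/C(=O)C(F)(F)F)[CH:5]=[O:8]`

`C[C:3](=O)[O:8]/[CH:5]=[C:6](/CC#N)[C:1](C)=[O:4]>>C[C:3](=O)[O:4]/[C:1](C)=[C:6](/CC#N)[CH:5]=[O:8]`

Each of the two reactions drawn here, read from left to right, is a 1,5-shift of an acyl group between the two oxygens of an enol ester of a 1,3-dicarbonyl compound.

In both reactions the same chain of atoms takes part. An acetyl group, with its carbonyl carbon C3, sits on the enol oxygen O8. O8 is bonded to the alkene carbon C5, which bears one hydrogen, and C5 is double-bonded to C6. C6 carries C1, the carbonyl carbon of a methyl ketone whose oxygen is O4. Each reactant is an enol acetate with this ketone on its alkene. The drawn bond changes are the same in the two reactions: O4-C3 forms and O8-C3 breaks, which carries the acetyl group from O8 to O4. In the drawn product, C1-C6 rises to a double bond, C5-O8 rises to a double bond, O4-C1 drops to a single bond and C6-C5 drops to a single bond. The one group that is changed stands on C6. In the trifluoroacetyl member it is a trifluoroacetyl group, joined through its carbonyl carbon; in the cyanomethyl member it is a cyanomethyl group, joined through its methylene carbon. C6 is bonded directly to both C1 and C5, and its bond to the varied group stays intact. Neither O4 nor O8 is bonded to C6: C1 stands between C6 and O4, C5 between C6 and O8. Each product is an enol acetate with the acetyl group on O4, and C5 and O8 make up an aldehyde group on C6.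

Which barrier is the lower is said only for gaps over 1.0 kcal/mol; electronic energy and the level B3LYP-D3(BJ)/def2-SVP hold for every barrier here; one set of geometries, from the gas phase, serves both media; both members' barriers are counted from the reactant at its lowest located minimum.

For the trifluoroacetyl member the barrier in the gas phase is 7.9 kcal/mol, for the cyanomethyl member it is 18.0 kcal/mol; between the two lies a gap of 10.1 kcal/mol, the trifluoroacetyl member being the lower.

In a conductor-like polarizable continuum model of acetonitrile one finds a barrier of 8.2 kcal/mol for the trifluoroacetyl member and of 18.0 kcal/mol for the cyanomethyl member: the two lie 9.8 kcal/mol apart, and the trifluoroacetyl member has the lower barrier.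

With the change of medium the trifluoroacetyl member's barrier moves by +0.3 kcal/mol and the cyanomethyl member's by 0.0 kcal/mol; the gap, the cyanomethyl member's barrier less the trifluoroacetyl member's, goes from +10.1 kcal/mol to +9.8 kcal/mol: a move of 0.3 kcal/mol.

With 311 pairs of 235 reactions of this class counted, the sizes of the moves have these medians: 0.5 kcal/mol for a barrier, 0.3 kcal/mol for a gap; for eight of ten gaps the move is 0.8 kcal/mol or less; counted over the 175 pairs whose gap is called in the gas phase: the same order in the conductor-like model of acetonitrile in 149, the other order in none, too close to call in 26; this pair is one of those counted.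

With a further pair of the class in view, what the gap is in the gas phase serves as the estimate in the conductor-like model of acetonitrile, and 0.8 kcal/mol is what eight of ten keep within; a barrier by itself moves by 0.5 kcal/mol in the median, more than a gap (0.3 kcal/mol) but less than twice as far; these numbers leave aside how near the continuum model comes to the truth.

This pair's own move of the gap, 0.3 kcal/mol, lies within the 0.8 kcal/mol of eight in ten; the trifluoroacetyl member has the lower barrier in the gas phase and in the conductor-like model of acetonitrile alike: the order holds.

How often such an estimate holds was counted on some computed cases of the class; for further cases it may hold less often.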